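Notes to self, reading `C[C:5](=O)[O:6]/[C:1](C)=[N:3]/C1OCCO1>>C[C:5](=O)[N:3](C1OCCO1)[C:1](C)=[O:6]` from the left, starting with what sits on the reacting atoms: C5 carries a methyl group and a carbonyl oxygen, C1 carries a methyl group, O6 bridges C5 and C1, and N3, double-bonded to C1, carries a dioxolane ring. As drawn, from left to right, this step is a Mumm rearrangement. The left-hand molecule is an open-chain isoimide, with no hydrogen on N3. The dioxolane is a five-membered ring of two oxygens and three carbons, attached through the carbon that stands between both oxygens. The right-hand molecule is an imide: N3 bears two acetyl groups and the dioxolane ring, which gives it three bonds to carbon. The two molecules are isomers, and neither side carries a formal charge. New on the product side is N3-C5, and O6-C5 is gone: the acetyl carbon C5 passes from O6 to N3. C1-O6 rises to a double bond and C1-N3 drops to a single bond. C1 changes from an imine carbon into a carbonyl carbon, and O6 becomes its carbonyl oxygen. A reaction energy is the difference between the reactant and the product, each at its lowest located minimum; the two levels differ in how the energy is computed, not in the structures: the geometries are those of B3LYP-D3(BJ)/def2-SVP; electronic energies in the gas phase are used throughout. From B3LYP-D3(BJ)/def2-SVP to ωB97M-V/def2-TZVP this step's reaction energy goes from -16.4 kcal/mol to -12.3 kcal/mol; that is a shift of +4.1 kcal/mol. Within the class, over 147 counted steps, the shift has a median of +2.3 kcal/mol, eight of ten from +1.5 kcal/mol to +3.1 kcal/mol; this step, one of those counted, lies over that span. For a further step in this class, the class's rule gives that step's reaction energy at ωB97M-V/def2-TZVP as the one at B3LYP-D3(BJ)/def2-SVP plus 2.3 kcal/mol, give or take 0.8 kcal/mol, as far as that span reaches from the median; such a margin covers the move from one level to the other and says nothing of the error left at the second. This step by the rule: -16.4 kcal/mol plus 2.3 kcal/mol comes to -14.1 kcal/mol; the value computed at ωB97M-V/def2-TZVP is -12.3 kcal/mol; the difference, 1.8 kcal/mol, is outside the margin.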